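Which groups sit at the reacting atoms of `CCC[C@H:2]1[CH2:8][C:6](=O)[CH2:9]1>>CCC[CH:2]=[CH2:9].O=[C:6]=[CH2:8]`? The reactant `CCC[C@H:2]1[CH2:8][C:6](=O)[CH2:9]1` is a four-membered ring of C2, C8, C6 and C9. C6 carries the carbonyl oxygen, and C8 and C9 are the methylene groups on either side of it. C2 is joined to both methylene groups and carries a propyl group and one hydrogen.

As drawn, from left to right, this step is a [2+2] cycloreversion of a cyclobutanone to a ketene and an alkene.

Which bonds change? C8-C2 breaks and C9-C6 breaks, two ring bonds that share no atom. C8-C6 rises to a double bond, and C2-C9 rises to a double bond.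

What is new in the products? They are the ketene `[CH2:8]=[C:6]=O`, whose C6 bears the oxygen and a double bond to the methylene end C8, and the alkene `[CH2:9]=[CH:2]CCC`, whose C2 bears the propyl group and a double bond to the methylene end C9.

Both barriers are electronic energies in the gas phase, counted from the reactant at its lowest located minimum, on geometries from B3LYP-D3(BJ)/def2-SVP. At B3LYP-D3(BJ)/def2-SVP this step's barrier is 46.0 kcal/mol, at B3LYP-D3(BJ)/def2-TZVP 42.9 kcal/mol: a move by -3.1 kcal/mol. Among the 44 steps of its class computed alike the median move is -3.5 kcal/mol; between -4.3 kcal/mol and -3.1 kcal/mol lie eight of ten: this step lies at the upper edge of that span. The barrier at B3LYP-D3(BJ)/def2-TZVP of a next step computed alike is estimated by its barrier at B3LYP-D3(BJ)/def2-SVP with the class's median added, give or take 0.8 kcal/mol: of the steps counted, eight of ten or more bear that out. For this step the sum of 46.0 kcal/mol and the median is 42.5 kcal/mol; the barrier at B3LYP-D3(BJ)/def2-TZVP is 42.9 kcal/mol, 0.4 kcal/mol away, within the allowance; without the median the distance is 3.1 kcal/mol. This step is itself among the 44 steps counted.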